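What changes between the two sides of this step, and which atoms does the change touch?

Begin with the groups at the reacting atoms, which the left side shows directly: `C[C:3](=[S:8])[O:6][c:2]1cccc(-c2cccnc2)c1`. C3 carries a methyl group, a double bond to S8 and a single bond to O6. O6 links C3 to C2, a carbon of a benzene ring. The right side is `C[C:3]([S:8][c:2]1cccc(-c2cccnc2)c1)=[O:6]`. As drawn, from left to right, this step is a 1,3 shift of an aryl group from oxygen to sulfur in O-aryl thiono compounds.

Take the left-hand molecule as a whole. It is a thiono ester of acetic acid, with the sulfur as the doubly bonded atom on C3 and the oxygen as the bridge to the aryl group. The right-hand molecule is a thioester of acetic acid, in which these two atoms have exchanged roles: the oxygen is the doubly bonded atom on C3, and the sulfur is the bridge to the aryl group.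

Now the bonds, atom by atom. On the product side, C2-S8 is a new bond, and C2-O6 is gone. C3-S8 drops to a single bond, and O6-C3 rises to a double bond. S8 is therefore bonded to both C2 and C3, while O6 has C3 as its only partner.

Each of the two ring neighbours of C2 bears a hydrogen. The aryl group has one substituent, a pyridine ring, meta to C2. That pyridine ring is attached through a carbon one atom away from its nitrogen.

The energies are electronic, in the gas phase; reaction energies are differences between the reactant and the product, each at its lowest located minimum; the geometries come from B3LYP-D3(BJ)/def2-SVP and stay the same at both levels. For this step the calculation gives a reaction energy of -11.3 kcal/mol at M06-2X/def2-TZVP and of -12.4 kcal/mol at ωB97M-V/def2-TZVP: a shift of -1.1 kcal/mol. Within the class, over 253 counted steps, the median shift is -1.2 kcal/mol, with eight of ten between -1.5 kcal/mol and -1.1 kcal/mol; this step, one of those counted, lies at the upper end of that span. On a further step of the class, the estimate of the reaction energy at ωB97M-V/def2-TZVP is the value at M06-2X/def2-TZVP less 1.2 kcal/mol, give or take 0.3 kcal/mol, as far as that span reaches from the median; the margin tells how well the one level can stand in for the other in this class, not how accurate either is. This step by the rule: -11.3 kcal/mol less 1.2 kcal/mol comes to -12.5 kcal/mol, where ωB97M-V/def2-TZVP gives -12.4 kcal/mol; the difference, 0.1 kcal/mol, is inside the margin; the rule aside, 1.1 kcal/mol separates the value at M06-2X/def2-TZVP from the value at ωB97M-V/def2-TZVP.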